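On seeing `COC(=O)C[C:9]#[N+:1][S-:6].C[C:3]#[C:4]C=O>>COC(=O)C[c:9]1[n:1][s:6][c:3](C)[c:4]1C=O`, the forecaster thought that the product should be far more stable than the two partners. The step drawn here, read from left to right, is a 1,3-dipolar cycloaddition of a nitrile sulfide to an alkyne. Partner A is `COC(=O)C[C:9]#[N+:1][S-:6]`, which bears N1, S6 and C9, and partner B is `C[C:3]#[C:4]C=O`, which bears C3 and C4.

What does the drawing itself settle? C9, N1 and S6 form a chain in partner A, with the ester-bearing methylene on C9. C3 and C4 are the ends of the triple bond in partner B, C3 with its methyl group and C4 with its aldehyde group. C9-C4 and S6-C3 are the two bonds that form. The product holds a five-membered ring.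

How long should the two new contacts be at the transition state? The forecaster reasoned that the large, soft sulfur would reach C3 over a longer distance. It reasoned that the carbon-carbon contact would be the tighter one in absolute terms. Both contacts were expected to be stretched by about the same fraction of their lengths at rest.

Where on the path should the transition state stand? The forecaster argued that so stable a product should bring it early. The two partners would then still be well separated.

How high should the barrier be? The forecaster judged nitrile sulfides to be reactive dipoles with a small frontier gap toward an activated alkyne. It reasoned that this should ease the climb from the complex, while the entropy lost in organizing two floppy partners should add to it.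

What kind of path does the calculation trace? The search ends on a saddle point with a single imaginary frequency of 353i cm-1. The path runs in one stage. Of the stretching of the two forming bonds in the imaginary mode, C9-C4 makes up 75%.

How long are the contacts there? The optimised structure has C9-C4 measuring 2.37 Å at the transition state. The forecast of 2.30 Å for C9-C4 was 0.07 Å too short, which counts as a hit. On the sulfur side the structure has S6-C3 measuring 2.60 Å. The forecast of 2.45 Å for S6-C3 was 0.15 Å too short, which counts as a hit. The closed ring has C9-C4 measuring 1.45 Å at the product end of the path and S6-C3 measuring 1.72 Å.

How far have the bonds come at the saddle point? By bond order is meant the Wiberg bond order in the IAO basis, by charge the IAO charge, at B3LYP-D3(BJ)/def2-SVP. The two new contacts carry a bond order of 0.19 for C9-C4 at the transition state and a bond order of 0.28 for S6-C3. The two bonds drawn as triple in the partners carry a bond order of 2.25 for C9-N1 and a bond order of 2.43 for C4-C3. At the sulfur terminus the path leads from S6 with a charge of -0.14 e at the reactant end of the path to S6 with a charge of 0.03 e at the transition state. The calculation sets C4 with a charge of -0.14 e at the reactant end of the path beside C4 with a charge of -0.17 e at the transition state. Counted as progress, C9-C4 has made 16% of its change in bond order, and S6-C3 has made 23% of its change in bond order. On average the two forming bonds stand at 20% of their change in bond order. The blind forecast that the transition state would be early holds: the saddle point is early.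

What remains is the energy. The level is B3LYP-D3(BJ)/def2-TZVP//B3LYP-D3(BJ)/def2-SVP in the gas phase and the energies are given in free energy (low modes after Grimme, 1 atm), unless something else is named; a barrier is counted from the complex of the two partners. The calculation assigns the step a reaction energy of -66.7 kcal/mol in free energy (low modes after Grimme, 1 atm) between the minima at the two ends of the path at B3LYP-D3(BJ)/def2-TZVP//B3LYP-D3(BJ)/def2-SVP in the gas phase. The climb to the saddle point comes out as a 15.0 kcal/mol barrier in free energy (low modes after Grimme, 1 atm) above the complex of the two partners at B3LYP-D3(BJ)/def2-TZVP//B3LYP-D3(BJ)/def2-SVP in the gas phase. The blind forecast of 18.0 kcal/mol for the barrier in free energy (low modes after Grimme, 1 atm) above the complex of the two partners at B3LYP-D3(BJ)/def2-TZVP//B3LYP-D3(BJ)/def2-SVP in the gas phase was 3.0 kcal/mol too high. For steps of this kind the more reliable ωB97M-V/def2-TZVP puts the reaction energy about 10 kcal/mol lower than B3LYP-D3(BJ)/def2-TZVP does, which would make it about -77 kcal/mol in free energy for this step.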